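How high is the barrier for this step, and how long is the new bond at its transition state: `c1c(COc2ccc(F)cc2)nn2CCN([c:2]3ccc(F)[cH:6][cH:5]3)C(c12)=O.[CH3:7]>>C1=CC(F)=[CH:6][C@@H:5]([C:2]1N1CCn2c(cc(n2)COc2ccc(F)cc2)C1=O)[CH3:7]`?

The forecaster pictured a reactive radical of nearly neutral polarity, and it expected substituents to matter only slightly. The step is an addition of a small carbon radical to a ring carbon of a six-membered aromatic ring.

Let us read the drawing together before going on. C5 is a ring carbon bonded to C2 and to C6, and C2 carries the lactam nitrogen. C6 is bonded to the ring carbon that bears fluorine. In the product, C5 has gained the methyl carbon C7: C5-C7 forms, and C2-C5 and C5-C6 each drop to a single bond.

Now back to the forecaster's thinking, one point at a time. The forecaster reasoned that the main cost would be the lost aromatic ring, and it thought the new bond would repay this only in part. The forecaster assumed that the lactam nitrogen would give modest help to the radical at C2. It thought the lactam beside C5 would hinder the small radical only slightly. The forecaster judged the step to be exothermic, and it expected an early transition state with a long forming bond. The forecaster reasoned that a large entropy penalty should come on top of the electronic barrier, since two species become one. It concluded with one figure for the free energy barrier and one for C5-C7 at the saddle.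

With that reasoning in mind, we can turn to the calculation: the zero is the separate molecules, with gas-phase free energy (low modes treated after Grimme, 1 atm and 298 K). The neural network potential OrbMol v2 produced both energies and geometries.

Take the two sides of the step first. They come with a reaction energy of -5.8 kcal/mol between the separated, relaxed molecules of the two sides. Your first question has its answer in an 18.2 kcal/mol barrier. The blind guess of 17.5 kcal/mol for the barrier came out 0.7 kcal/mol too low. A single starting conformer stands behind the barrier.

Your second question needs the geometry, so let us set the three pictures side by side. In the reactant, the ring bonds at C5 show C2-C5 at 1.39 Å at the reactant end of the path and a C5-C6 distance of 1.38 Å at the path's reactant end. The product shows C2-C5 of length 1.51 Å at the path's product end and a C5-C6 distance of 1.50 Å at the product end, beside C5-C7 of length 1.54 Å in the path's last minimum. At the saddle point, the ring bonds show a C2-C5 separation of 1.42 Å at the saddle and a C5-C6 distance of 1.41 Å in the transition structure. The forming bond there shows a C5-C7 separation of 2.19 Å at the saddle point. The forecast of 2.27 Å for C5-C7 turned out 0.08 Å too long. The potential stands in for ωB97M-V/def2-TZVPD. A shift fitted to DFT on similar steps raised the energy of the separated reactants by four tenths of a kcal/mol.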